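`COC[N+:1](=[CH2:9])[CH-:2][C:4](C)=[C:6](C)[CH3:5]`

One position varies in this set: the group on N1. Five groups are tried there: methoxymethyl, acetoxymethyl, (methoxycarbonyl)methyl, isopropyl and 4-pyridyl. Everything else is identical, and one drawn member serves for all of them. Take the methoxymethyl member: `COC[N+:1](=[CH2:9])[CH-:2][C:4](C)=[C:6](C)[CH3:5]>>COC[N:1]([CH3:9])/[CH:2]=[C:4](/C)[C:6](C)=[CH2:5]`.

Reading the left side: N1 carries a formal plus charge and a double bond to the methylene carbon C9, and C2 carries a formal minus charge. C2 is joined to C4, which is double-bonded to C6. C6 bears C5, a methyl carbon, and a second methyl group, and C4 bears a methyl group too. The chain runs C9, N1, C2, C4, C6, C5. H5 sits on C5 on the left and on C9 on the right, all within one molecule. One bond forms, H5-C9, and one breaks, H5-C5. Around them the drawn bonds shift: N1-C9 drops to a single bond, C4-C2 rises to a double bond, C6-C4 drops to a single bond, and C5-C6 rises to a double bond. The right side has no formal charges, and N1 now holds a methyl group.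

The varied group stands on N1, the atom next to C9, and its own atoms belong to neither H5-C9 nor H5-C5. In all five members the atom bound to N1 is carbon. In three members it is a methylene: in methoxymethyl and acetoxymethyl that methylene carries an oxygen, and in (methoxycarbonyl)methyl it carries the carbonyl carbon of an ester group. In the isopropyl member, `C=[N+]([CH-]C(C)=C(C)C)C(C)C`, it is a carbon with two methyl groups. In the 4-pyridyl member, `C=[N+]([CH-]C(C)=C(C)C)c1ccncc1`, it is a ring carbon, and the ring holds a nitrogen atom.

Open questions for myself: how high is the barrier in each member, what else changes along with it, and how far have the two bonds to H5 come at the saddle point?

Energies now. For everything below, unless something else is named, barriers are counted from the reactant at its lowest located minimum and given in electronic energy, in the gas phase, at ωB97M-V/def2-TZVP//B3LYP-D3(BJ)/def2-SVP. Start with the two members whose methylene carries oxygen: the barrier in electronic energy above the reactant at its lowest located minimum at ωB97M-V/def2-TZVP//B3LYP-D3(BJ)/def2-SVP in the gas phase for the methoxymethyl member, 6.0 kcal/mol, and that for the acetoxymethyl member, 5.1 kcal/mol, are about the same. Next, the ester-bearing methylene beside the isopropyl group: the barrier in electronic energy above the reactant at its lowest located minimum at ωB97M-V/def2-TZVP//B3LYP-D3(BJ)/def2-SVP in the gas phase for the (methoxycarbonyl)methyl member, 6.5 kcal/mol, and that for the isopropyl member, 6.8 kcal/mol, are about the same. The ring-carbon case remains, and the calculation finds a 5.0 kcal/mol barrier in electronic energy above the reactant at its lowest located minimum at ωB97M-V/def2-TZVP//B3LYP-D3(BJ)/def2-SVP in the gas phase for the 4-pyridyl member. The series as a whole covers a range of 1.8 kcal/mol between the lowest and the highest value of the barrier in electronic energy above the reactant at its lowest located minimum at ωB97M-V/def2-TZVP//B3LYP-D3(BJ)/def2-SVP in the gas phase in the series.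

Next quantity: the reaction energy. In rising order of the reaction energy in electronic energy between the reactant and the product, each at its lowest located minimum at ωB97M-V/def2-TZVP//B3LYP-D3(BJ)/def2-SVP in the gas phase: the 4-pyridyl member, -35.5 kcal/mol; the acetoxymethyl member, -31.8 kcal/mol; the (methoxycarbonyl)methyl member, -29.3 kcal/mol, and the methoxymethyl member, -28.9 kcal/mol, about the same; the isopropyl member, -25.4 kcal/mol. Does the reaction energy go along with the barrier here? Among the five members, in every pair that differs in both, the lower barrier in electronic energy above the reactant at its lowest located minimum at ωB97M-V/def2-TZVP//B3LYP-D3(BJ)/def2-SVP in the gas phase goes with the lower reaction energy between the reactant and the product, each at its lowest located minimum.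

Now the saddle point itself. How far have H5-C9 and H5-C5 come there? The bond orders are of Wiberg's kind, in the IAO basis and the charges are IAO charges, at B3LYP-D3(BJ)/def2-SVP. The transition state is early in all five members. Member by member: on average the two forming and breaking bonds stand at 25% of their change in bond order at the transition state of the 4-pyridyl member; on average the two forming and breaking bonds stand at 27% of their change in bond order at the transition state of the acetoxymethyl member; on average the two forming and breaking bonds stand at 31% of their change in bond order at the transition state of the methoxymethyl member. For the remaining two, on average the two forming and breaking bonds stand at 32% of their change in bond order at the transition state of the (methoxycarbonyl)methyl member, and on average the two forming and breaking bonds stand at 34% of their change in bond order at the transition state of the isopropyl member.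

Which of the two bonds has come further, and does the answer differ between the groups on N1? The optimised saddle point of the 4-pyridyl member has lengths of 1.61 Å for H5-C9 and 1.22 Å for H5-C5 at the transition state of the 4-pyridyl member. That of the isopropyl member has lengths of 1.53 Å for H5-C9 and 1.27 Å for H5-C5 at the transition state of the isopropyl member. For a methylene case, the methoxymethyl member has lengths of 1.56 Å for H5-C9 and 1.25 Å for H5-C5 at the transition state of the methoxymethyl member. Set against each other in bond order, at the transition state of the 4-pyridyl member, H5-C5 and H5-C9 are about equally far along, and at the transition state of the isopropyl member, H5-C5 and H5-C9 are about equally far along. How evenly do the two bonds change in these two members? Their saddle points carry a synchronicity of 0.97 at the transition state of the 4-pyridyl member and a synchronicity of 0.98 at the transition state of the isopropyl member.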